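What could the forecaster see? It had the structures, the bonds that change and the question, and it had no number of the calculation. The step as drawn is `C[S@:7](=O)[O:3][CH2:5][C:4](Cc1ccccc1)=[CH2:9]>>C[S@@:7](=O)([CH2:9][C:4](Cc1ccccc1)=[CH2:5])=[O:3]`.

The step drawn here, read from left to right, is a [2,3] rearrangement of an allyl sulfinate to an allyl sulfone.

Start with what the drawing settles. On the left, S7 carries a methyl group, a terminal oxygen and O3. O3 is joined to C5, C5 to C4, and C4 carries the benzyl group and a double bond to C9. On the right, S7 carries the methyl group, two oxygens and C9. C9-S7 forms and C5-O3 breaks. C4-C5 rises to a double bond, C9-C4 drops to a single bond, and O3-S7 rises to a double bond. At the transition state the reacting atoms S7, O3, C5, C4 and C9 form a ring of five atoms. The drawing leaves open how high the climb is and how far each bond has stretched at the saddle point.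

The forecaster reasoned that the sulfone should be far more stable than the sulfinate. It argued that strong sulfur-oxygen double bonds and a carbon-sulfur bond would replace weaker single bonds to oxygen. The step should therefore release much energy, and the transition state should sit on the reactant side. The forecaster concluded that the transition state would be early. It expected the carbon-oxygen bond to be only moderately stretched there and the carbon-sulfur bond to be still long. The forecaster reasoned that carbon-oxygen breaking would run ahead of bond making at sulfur. It expected a barrier within thermal reach.

Each of those claims needs its own test, and the breaking bond comes up for inspection now. The optimised geometries have C5-O3 at 1.44 Å at the reactant end of the path and C5-O3 at 2.13 Å at the transition state. The forecast of 2.05 Å for C5-O3 was 0.08 Å too short, which counts as a hit.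

What of the bond being made? The optimised product has C9-S7 at 1.83 Å at the product end of the path, and the saddle point has C9-S7 at 2.55 Å at the transition state. The forecast of 2.45 Å for C9-S7 was 0.10 Å too short, which counts as a hit.

What does it cost to reach that geometry? What follows is electronic energy at PBE0-D3(BJ)/def2-TZVP on geometries from B3LYP-D3(BJ)/def2-SVP in the gas phase wherever nothing else is named, with each barrier counted from the minimum at the reactant end of the path. The step as a whole comes with a -14.3 kcal/mol reaction energy in electronic energy between the minima at the two ends of the path at PBE0-D3(BJ)/def2-TZVP//B3LYP-D3(BJ)/def2-SVP in the gas phase. How firm is the height of the climb when the method is changed? The barrier in electronic energy above the minimum at the reactant end of the path in the gas phase, always with the saddle point and the minima on both sides as optimised at B3LYP-D3(BJ)/def2-SVP, comes to 36.3 kcal/mol at B3LYP-D3(BJ)/def2-SVP, 34.3 kcal/mol at B3LYP-D3(BJ)/6-31G(d), 29.2 kcal/mol at B3LYP-D3(BJ)/def2-TZVP, 39.8 kcal/mol at ωB97X-D/6-311+G(d,p) and 31.6 kcal/mol at PBE0-D3(BJ)/def2-TZVP. The blind forecast of 25.0 kcal/mol for the barrier in electronic energy above the minimum at the reactant end of the path at PBE0-D3(BJ)/def2-TZVP//B3LYP-D3(BJ)/def2-SVP in the gas phase was 6.6 kcal/mol too low.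

Lengths and energies still leave the electronic change at the saddle point unmeasured, and that needs a scale. By bond order is meant the Wiberg bond order in the IAO basis, by charge the IAO charge, at B3LYP-D3(BJ)/def2-SVP. What is left of the old bond, and what is there of the new one? The saddle point has C5-O3 with a bond order of 0.32 at the transition state and C9-S7 with a bond order of 0.22. The other three bonds of the ring stand at C4-C5 with a bond order of 1.43, C9-C4 with a bond order of 1.47 and O3-S7 with a bond order of 1.03.

And the atoms of the O3-S7 link? O3 goes from -0.57 e on O3 at the reactant end of the path to -0.77 e on O3 at the transition state. S7 goes from 1.24 e on S7 at the reactant end of the path to 1.44 e on S7 at the transition state.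

Is there any intermediate to reckon with? The path runs in one stage. How far has each bond come? C5-O3 has covered 66% of the way to its product bond order at the transition state, and C9-S7 has covered 29% of the way to its product bond order. Along the path C9-S7 lags behind C5-O3, with a synchronicity of 0.61 at the transition state. The two forming and breaking bonds have made 47% of their change in bond order on average at the transition state.

Where on the path, then, does the saddle point stand? The blind forecast that the transition state would be early does not hold: the saddle point is central.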